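Read from the drawn structures, the first reactant `O=[N+]([O-])c1ccc([C:8]#[N+:9][O-:7])cc1` carries a linear carbon-nitrogen-oxygen unit, C8, N9 and O7, with a formal positive charge on N9 and a formal negative charge on O7. C8 is attached directly to a benzene ring, and a nitro group sits on that ring at the position opposite C8. The second reactant `[CH2:4]=[CH:2]COC` is a terminal alkene: C4 is the unsubstituted methylene end, and C2 bears a methylene group that leads on to a methoxy oxygen. With labels, the whole change is `O=[N+]([O-])c1ccc([C:8]#[N+:9][O-:7])cc1.COC[CH:2]=[CH2:4]>>COC[C@H:2]1[O:7][N:9]=[C:8](c2ccc([N+](=O)[O-])cc2)[CH2:4]1`.

Two bonds form. C8-C4 is a new bond from the carbon of the three-atom unit to the methylene end of the alkene, and O7-C2 is a new bond from the oxygen to the substituted alkene carbon. C4-C2 drops to a single bond, and the triple bond drawn between C8 and N9 is drawn as a double bond in the product `COC[C@@H:2]1[CH2:4][C:8](c2ccc([N+](=O)[O-])cc2)=[N:9][O:7]1`. In that product the methoxymethyl group stands on the ring carbon next to oxygen, and the nitrophenyl group stays on C8. At the saddle point the reacting atoms form a ring of five atoms.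

The saddle point and the minima on both sides were optimised once, and every other level is a single point on those structures. For the energies that follow, the level is B3LYP-D3(BJ)/def2-SVP in the gas phase and the energies are given in electronic energy, unless something else is named; a barrier is counted from the separated molecules. How high is the barrier at the geometry's own level, and what does each other level assign to this same saddle point?

For the geometry's own level the calculation gives a 6.0 kcal/mol barrier in electronic energy above the separated molecules at B3LYP-D3(BJ)/def2-SVP in the gas phase. The neighbouring level in name yields a 12.9 kcal/mol barrier in electronic energy above the separated molecules at B3LYP/def2-SVP//B3LYP-D3(BJ)/def2-SVP in the gas phase. Next in the list stands a 6.6 kcal/mol barrier in electronic energy above the separated molecules at PBE0-D3(BJ)/def2-SVP//B3LYP-D3(BJ)/def2-SVP in the gas phase. Its companion in name returns an 8.7 kcal/mol barrier in electronic energy above the separated molecules at PBE0-D3(BJ)/def2-TZVP//B3LYP-D3(BJ)/def2-SVP in the gas phase. The remaining level assigns a 12.7 kcal/mol barrier in electronic energy above the separated molecules at ωB97X-D/def2-TZVP//B3LYP-D3(BJ)/def2-SVP in the gas phase.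

The reaction energies form a separate matter. The computed value at the geometry's own level is a -48.2 kcal/mol reaction energy in electronic energy between the separate, relaxed molecules of the two sides at B3LYP-D3(BJ)/def2-SVP in the gas phase. Beside it stand a -41.7 kcal/mol reaction energy in electronic energy between the separate, relaxed molecules of the two sides at B3LYP/def2-SVP//B3LYP-D3(BJ)/def2-SVP in the gas phase and a -54.8 kcal/mol reaction energy in electronic energy between the separate, relaxed molecules of the two sides at PBE0-D3(BJ)/def2-SVP//B3LYP-D3(BJ)/def2-SVP in the gas phase. The two remaining entries are a -51.6 kcal/mol reaction energy in electronic energy between the separate, relaxed molecules of the two sides at PBE0-D3(BJ)/def2-TZVP//B3LYP-D3(BJ)/def2-SVP in the gas phase and a -49.8 kcal/mol reaction energy in electronic energy between the separate, relaxed molecules of the two sides at ωB97X-D/def2-TZVP//B3LYP-D3(BJ)/def2-SVP in the gas phase.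

What remains is the shift of each barrier against the geometry's own level, in the same sequence. In electronic energy in the gas phase, the change from B3LYP-D3(BJ)/def2-SVP to B3LYP/def2-SVP//B3LYP-D3(BJ)/def2-SVP raises the barrier, counted from the separated molecules, by 6.9 kcal/mol. In electronic energy in the gas phase, the change from B3LYP-D3(BJ)/def2-SVP to PBE0-D3(BJ)/def2-SVP//B3LYP-D3(BJ)/def2-SVP moves the barrier, counted from the separated molecules, by 0.6 kcal/mol, which counts as about the same. In electronic energy in the gas phase, the change from B3LYP-D3(BJ)/def2-SVP to PBE0-D3(BJ)/def2-TZVP//B3LYP-D3(BJ)/def2-SVP raises the barrier, counted from the separated molecules, by 2.8 kcal/mol. In electronic energy in the gas phase, the change from B3LYP-D3(BJ)/def2-SVP to ωB97X-D/def2-TZVP//B3LYP-D3(BJ)/def2-SVP raises the barrier, counted from the separated molecules, by 6.8 kcal/mol.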